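Let us start with what is drawn on the board: `CC[C:8]1=[CH:2][CH2:4]N(C(C)=O)[CH2:5]1>>CC[c:8]1[cH:2][cH:4]n(C(C)=O)[cH:5]1.[H][H]`. The ring has five members, and its nitrogen carries an acetyl group. C4 and C5 both sit on that nitrogen, with C4 holding H4 and C5 holding H5. C5 is also joined to C8, which bears the ethyl group. C8 is double-bonded to C2, and C2 is the ring neighbour of C4.

As drawn, from left to right, this step is a loss of dihydrogen from a five-membered ring (a 1,4-elimination across the ring).

Reading the two sides against each other, we see H4-C4 and C5-H5 break while H4-H5 forms. Around the ring, C4-C2 and C8-C5 gain double-bond character, and C2-C8 drops to a single bond.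

The saddle point and the minima on both sides come from optimisations at B3LYP-D3(BJ)/def2-SVP in gas phase, and every other level we discuss is a single point on those structures. So what does each of those levels do to the barrier of this step, and how high is the barrier at each one? We need one convention on the board: unless something else is named, an energy here is an electronic energy at B3LYP-D3(BJ)/def2-SVP in the gas phase and a barrier is counted from the reactant at its lowest located minimum.

We begin by staying with the same functional and taking another basis set: set against B3LYP-D3(BJ)/def2-SVP, B3LYP-D3(BJ)/6-31G(d)//B3LYP-D3(BJ)/def2-SVP raises the barrier, counted from the reactant at its lowest located minimum, by 2.7 kcal/mol; both barriers are in electronic energy in the gas phase. Now we keep the basis set and change the functional: set against B3LYP-D3(BJ)/def2-SVP, PBE0-D3(BJ)/def2-SVP//B3LYP-D3(BJ)/def2-SVP moves the barrier, counted from the reactant at its lowest located minimum, by 0.2 kcal/mol: the two values count as about the same; both barriers are in electronic energy in the gas phase. In the next level, functional and basis set both change: set against B3LYP-D3(BJ)/def2-SVP, M06-2X/6-311+G(d,p)//B3LYP-D3(BJ)/def2-SVP raises the barrier, counted from the reactant at its lowest located minimum, by 4.3 kcal/mol; both barriers are in electronic energy in the gas phase. One remaining level also changes both: set against B3LYP-D3(BJ)/def2-SVP, ωB97X-D/def2-TZVP//B3LYP-D3(BJ)/def2-SVP raises the barrier, counted from the reactant at its lowest located minimum, by 4.6 kcal/mol; both barriers are in electronic energy in the gas phase.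

Now for the barriers themselves, with the levels in that order. In the calculation, the geometry's own level gives the step a barrier of 58.7 kcal/mol in electronic energy above the reactant at its lowest located minimum at B3LYP-D3(BJ)/def2-SVP in the gas phase. Beside it we write a barrier of 61.4 kcal/mol in electronic energy above the reactant at its lowest located minimum at B3LYP-D3(BJ)/6-31G(d)//B3LYP-D3(BJ)/def2-SVP in the gas phase. Then comes a barrier of 58.5 kcal/mol in electronic energy above the reactant at its lowest located minimum at PBE0-D3(BJ)/def2-SVP//B3LYP-D3(BJ)/def2-SVP in the gas phase. The next entry on the board is a barrier of 63.0 kcal/mol in electronic energy above the reactant at its lowest located minimum at M06-2X/6-311+G(d,p)//B3LYP-D3(BJ)/def2-SVP in the gas phase. The row closes with a barrier of 63.3 kcal/mol in electronic energy above the reactant at its lowest located minimum at ωB97X-D/def2-TZVP//B3LYP-D3(BJ)/def2-SVP in the gas phase.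

One question is still open on the board: what separates the two sides of the drawn reaction at each level? The geometry's own level has a 17.1 kcal/mol reaction energy in electronic energy between the separate, relaxed molecules of the two sides at B3LYP-D3(BJ)/def2-SVP in the gas phase. Beside it stands an 18.1 kcal/mol reaction energy in electronic energy between the separate, relaxed molecules of the two sides at B3LYP-D3(BJ)/6-31G(d)//B3LYP-D3(BJ)/def2-SVP in the gas phase. The computed entry after that is a 20.9 kcal/mol reaction energy in electronic energy between the separate, relaxed molecules of the two sides at PBE0-D3(BJ)/def2-SVP//B3LYP-D3(BJ)/def2-SVP in the gas phase. We then write an 18.1 kcal/mol reaction energy in electronic energy between the separate, relaxed molecules of the two sides at M06-2X/6-311+G(d,p)//B3LYP-D3(BJ)/def2-SVP in the gas phase. This row closes with a 19.5 kcal/mol reaction energy in electronic energy between the separate, relaxed molecules of the two sides at ωB97X-D/def2-TZVP//B3LYP-D3(BJ)/def2-SVP in the gas phase.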